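`C[C:6]1=[C:3](c2ccccc2Cl)[CH2:9][S:2](=O)(=O)[CH2:1]1>>C[C:6]([C:3](c1ccccc1Cl)=[CH2:9])=[CH2:1].O=[S:2]=O`

`C[C:6]1=[C:3](F)[CH2:9][S:2](=O)(=O)[CH2:1]1>>C[C:6]([C:3](F)=[CH2:9])=[CH2:1].O=[S:2]=O`

Each of the two reactions drawn here, read from left to right, is a cheletropic loss of sulfur dioxide from a 3-sulfolene to a diene.

What is the same in both reactions is the ring and what happens to it. Each starting material is a five-membered ring of four carbons and one sulfur, running C1, C6, C3, C9, S2. S2 carries two oxygens as a sulfone, and C1 and C9 are the methylene carbons on either side of it. C6 and C3 are joined by the ring double bond, and C6 carries a methyl group. Two bonds break, C9-S2 and C1-S2, and these are the two bonds that hold sulfur in the ring. No bond forms between atoms that were apart. In the carbon chain left behind, C9-C3 rises to a double bond, C6-C1 rises to a double bond, and C3-C6 drops to a single bond.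

The one change between the two reactions is the group on C3. The 2-chlorophenyl member has a benzene ring there, bonded to C3 through one ring carbon, with chlorine on the neighbouring ring carbon. The fluoro member has a fluorine atom bonded directly to C3. Either group sits on a carbon that has no bond to sulfur but is bonded to C9, which does have one, and C3 is an end of two bonds that change order. The products are sulfur dioxide, the same molecule from both reactions, and an open-chain diene with methylene ends at C1 and C9, the methyl group on C6 and the varied group on C3.

Each structure is the one optimised in the gas phase, with the solvent model added by a single-point calculation; two barriers that lie 1.0 kcal/mol or less apart count as too close to call; electronic energy and the level B3LYP-D3(BJ)/def2-SVP apply to every barrier here; a barrier means, for both members, the height above the reactant at its lowest located minimum.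

The 2-chlorophenyl member's barrier stands at 19.9 kcal/mol and the fluoro member's at 20.0 kcal/mol in the gas phase; the gap, 0.1 kcal/mol, is too close to call.

In a conductor-like polarizable continuum model of acetonitrile one finds a barrier of 22.0 kcal/mol for the 2-chlorophenyl member and of 20.9 kcal/mol for the fluoro member; the fluoro member's is the lower by 1.1 kcal/mol.

Between the gas phase and the conductor-like model of acetonitrile the two barriers move by +2.1 kcal/mol (the 2-chlorophenyl member) and +0.9 kcal/mol (the fluoro member); the gap, the fluoro member's barrier less the 2-chlorophenyl member's, goes from +0.1 kcal/mol to -1.1 kcal/mol: a move of 1.2 kcal/mol.

Across 397 counted pairs of 293 reactions in this class, 0.9 kcal/mol is the median size of a barrier's move and 0.7 kcal/mol that of a gap's; eight of ten gaps move by 1.5 kcal/mol or less; among the 225 pairs with a called gap in the gas phase the order is the same in the conductor-like model of acetonitrile for 173, the other way round for 1 and too close to call for 51; this pair is among those counted.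

With a further pair of the class in view, the gap in the conductor-like model of acetonitrile is estimated as the gap in the gas phase, plus or minus 1.5 kcal/mol in eight cases of ten; the barriers themselves move somewhat further: 0.9 kcal/mol in the median against 0.7 kcal/mol, less than twice as far; these numbers are on the change of medium alone, not on how true the continuum model is.

This pair's gap moves by 1.2 kcal/mol, within the allowance of 1.5 kcal/mol; the order of the two is too close to call in the gas phase and called in the conductor-like model of acetonitrile, with the fluoro member the lower.

How often such an estimate holds was counted on some computed cases of the class; for further cases it may hold less often.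

The gas-phase barriers are better taken from ωB97M-V/def2-TZVP, which on the same geometries gives 35.0 kcal/mol for the 2-chlorophenyl member and 33.9 kcal/mol for the fluoro member. By those values the fluoro member has the lower barrier.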